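`CCc1ccc2[nH]cc([C:5](CC3CCCCC3)=[O:4])c(=O)c2c1.[MnH:7]<-1<-2(<-[C-]#[O+])(<-[NH:1](CC[P:8]2(C)C)CC[P:2]1(C)C)<-[C-]#[O+]`

Both sides of this step carry the same quinolone ring with its ethyl group, the same cyclohexylmethyl arm on C5, and the same chelating frame on Mn7. Here is the step, a quinolone ketone meeting a manganese hydride complex: `CCc1ccc2[nH]cc([C:5](CC3CCCCC3)=[O:4])c(=O)c2c1.[MnH:7]<-1<-2(<-[C-]#[O+])(<-[NH:1](CC[P:8]2(C)C)CC[P:2]1(C)C)<-[C-]#[O+]>>CCc1ccc2[nH]cc([C@@H:5](CC3CCCCC3)[O-:4])c(=O)c2c1.[Mn+:7]<-1<-2(<-[C-]#[O+])(<-[P:2](C)(CC[NH:1]1CC[P:8]2(C)C)C)<-[C-]#[O+]`. As drawn, the step is a hydride transfer from manganese to a carbonyl carbon, which gives an ion pair. The ketone carbon C5 hangs off the quinolone ring, on the carbon beside the ring carbonyl, and O4 is its oxygen. H7 is the hydride on Mn7. As the drawing has it, C5-H7 forms while Mn7-H7 breaks. The origin of energies and structures is OrbMol v2, a neural network potential. The ligands of Mn7 at the start include two carbon monoxide ligands and an amine pincer with two dimethylphosphino arms. At the start the two molecules make up a single complex. The complex was taken as a singlet throughout.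

The forecaster had the drawing, the kind of step, the method and a note on the starting form, but no number. The forecaster judged H7 quite hydridic, with the phosphino arms and the amine pushing density onto Mn7 and the carbonyl ligands pulling some back. It reasoned that C5 was a fair acceptor, dampened by conjugation to the electron-rich quinolone ring and helped a little by the neighbouring ring carbonyl, and it expected the cyclohexylmethyl arm to add mild bulk without blocking approach. It took H1 as the decisive feature, a proton able to hydrogen bond to O4 as charge built there and to stabilise the saddle point. It weighed the cost of charge separation in the gas phase against a tight ion pair, held by that hydrogen bond and by electrostatic attraction, and it noted that the metal cation gained an open site. It therefore expected a modestly uphill step with a low-to-moderate barrier. It also reasoned that an uphill step put the saddle point somewhat late, and it judged the ion-pair well shallow.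

Now the calculation. OrbMol v2 aims to copy ωB97M-V/def2-TZVPD; a small network trained at this level on like steps corrected its electronic energies. Electronic energies contain no zero-point energy, while a hydrogen moves in this step. Counting starts at the starting minimum, in gas-phase electronic energy. The step takes a climb of 10.1 kcal/mol to the saddle point. The barrier is counted from one arrangement and conformer of the partners, and a lower one is not ruled out. The guess for the barrier, 11.0 kcal/mol, ended up 0.9 kcal/mol too high. Counted from the start, the final form is 5.2 kcal/mol higher, which leaves 4.9 kcal/mol for the reverse step. The guess for the end minus the start, 6.0 kcal/mol, was 0.8 kcal/mol too high.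

Look next at H7, caught between Mn7 and C5. C5-H7 is 1.64 Å at the saddle, and at the transition state Mn7-H7 comes to 1.72 Å. The guess for C5-H7 at the saddle, 1.62 Å, was 0.02 Å too short. For Mn7-H7 at the saddle point the guess, 1.72 Å, equals what was computed. O4···H1 is 1.97 Å at the transition state, and N1-H1 is 1.03 Å in the transition state. O4-C5 reads 1.25 Å at the saddle. On the chelating frame, Mn7-N1 comes to 2.14 Å in the transition state, and at the saddle point Mn7-P2 measures 2.24 Å. Mn7-P8 comes to 2.28 Å at the transition state.

After the step O4 is drawn as an alkoxide and Mn7 as a cation. At the end H7 still bridges to Mn7, a contact that is not drawn. H1 stays on N1, and at the end it holds O4 in an ion pair, and its own move was not followed. No bond lengths are given for the start and the end, as too few were checked.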